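Start at the reactant end of the path, before any bond has started to change. Two ketenes are there, each still its own molecule: `CC[CH:1]=[C:8]=O` and `O=[C:6]=[CH:5]Br`. Each has a chain of two carbons and an oxygen, linked by two double bonds. One carries an ethyl group and the other a bromine atom. In the ethyl ketene, C1 is the end carbon of the chain and C8 is the central carbon, with the oxygen on C8. In the bromo ketene, C5 is the end carbon and C6 is the central carbon, with the oxygen on C6. The whole change as drawn is `CC[CH:1]=[C:8]=O.O=[C:6]=[CH:5]Br>>CC[C@H:1]1[C:8](=O)[C@H:5](Br)[C:6]1=O`. As drawn, from left to right, this step is a [2+2] cycloaddition of two ketenes to a cyclobutane-1,3-dione.

Now take the reacting atoms one at a time. C1 carries one hydrogen and the ethyl group, whose methylene carbon is bonded straight to it. C5 carries one hydrogen and the bromine atom. C8 has its oxygen and C1 as its neighbours, and carries no other group. C6 has its oxygen and C5 as its neighbours, and also carries no other group.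

Two bonds form, and each runs from one ketene to the other. C1-C6 forms between the ethyl-bearing end carbon and the central carbon of the bromo ketene. C8-C5 forms between the central carbon of the ethyl ketene and the bromine-bearing end carbon. No bond breaks as drawn. C1-C8 drops to a single bond, and C5-C6 drops to a single bond. Each carbon-oxygen double bond stays double in the drawing, with C8 and C6 ending up as carbonyl carbons.

The product, `CC[C@H:1]1[C:8](=O)[C@H:5](Br)[C:6]1=O`, has a ring of four carbons. Going round that ring, one meets C1, C8, C5 and C6, and then C1 again. C1 now has C8 and C6 as its ring neighbours, and C5 has the same two. So the ethyl-bearing carbon and the bromine-bearing carbon stand across the ring from each other, and the two carbonyl carbons do as well. C1 and C5 are cis/trans centres in the product, and the drawing gives one definite configuration at each.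

How far a bond has come means the share that it has made of its change in Wiberg bond order between the path's two ends; energies are electronic, at B3LYP-D3(BJ)/def2-SVP, in the gas phase, counted from the complex of the two partners. The step has a barrier of 13.6 kcal/mol and a reaction energy of -26.8 kcal/mol. The saddle point in numbers: C1-C6 1.70 Å (bond order 0.67) and C8-C5 2.67 Å (bond order 0.13). On the mean the two forming bonds have come 42% of their way at the saddle point; the 68 steps of its class computed alike show a median of 39%, eight of ten between 29% and 47%: this step lies inside that span. Up to a reaction energy of -27.8 kcal/mol, their median, these steps make up the more downhill half, with saddle points at a median of 33%; the other half at 43%: in this class the bonds have come less far at the saddle points of the more downhill steps; this step is of the less downhill half. Three classes, computed alike and ordered by their median reaction energies, each with that median and, behind it, the median of how far the bonds have come at its saddle points: 3,848 steps of the kind a Diels-Alder reaction: -34.9 kcal/mol, 35%; this step's own class, 68 steps: -27.8 kcal/mol, 39%; 71 steps of the kind a 1,3-dipolar cycloaddition of nitrous oxide to an alkene: +0.9 kcal/mol, 42%. Over the steps of this step's class the bond in C1-C6's place is the further along at the saddle point in 99 of every 100, the one in C8-C5's place in 1; in 0 the two are level or no call can be made; in this step C1-C6 is the further along. On a next step of this step's class allow for 10 points to either side of the class's median: eight of ten or more of its steps lie within that; less far the more downhill that next step is. At the more reliable ωB97M-V/def2-TZVP the median reaction energy for the 1,3-dipolar cycloaddition of nitrous oxide to an alkene would be about -5 kcal/mol in place of +0.9 kcal/mol, so over half of the steps counted for it are downhill, not uphill.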